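Read as drawn, the diene `Br[C:5]([CH:9]=[CH2:1])=[CH2:10]` carries a bromine atom on C5, an inner carbon of its four-carbon chain, while its two ends, C1 and C10, are unsubstituted methylene groups. The partner `C[N:4](C)/[CH:3]=[CH:6]/C=O` has a dimethylamino group on C3, bound through N4, and an aldehyde group on C6, the two lying across the C6-C3 double bond from one another. The product `C[N:4](C)[C@@H:3]1[CH2:10][C:5](Br)=[CH:9][CH2:1][C@H:6]1C=O` is a six-membered carbocycle. To reach it, C1-C6 forms and C10-C3 forms, so the amino-bearing carbon is joined to the methylene end next to the brominated carbon. Within the diene, C1-C9 drops to a single bond and C5-C10 drops to a single bond, while C9-C5 rises to a double bond that keeps the bromine on C5. In the partner, C6-C3 drops to a single bond. The whole change is `Br[C:5]([CH:9]=[CH2:1])=[CH2:10].C[N:4](C)/[CH:3]=[CH:6]/C=O>>C[N:4](C)[C@@H:3]1[CH2:10][C:5](Br)=[CH:9][CH2:1][C@H:6]1C=O`.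

At the saddle point six of the labelled atoms make up the ring of reacting atoms, N4 standing outside it; the diene is s-cis and the approach is endo. The saddle point and the minima on both sides were optimised at B3LYP-D3(BJ)/def2-SVP, and each of the other treatments is a single point on those geometries.

Two questions are open for a reader who meets a barrier for this step in a paper. How does the barrier of this saddle point differ when the dispersion term is left out? What does a different level on the same set of geometries do to it? The convention comes before any energy: the level is B3LYP-D3(BJ)/def2-SVP in the gas phase and the energies are given in electronic energy, unless something else is named; a barrier is counted from the separated molecules.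

The dispersion term is taken up at the outset: at B3LYP-D3(BJ)/def2-SVP, in electronic energy, the D3(BJ) dispersion term lowers the barrier, counted from the separated molecules, by 11.8 kcal/mol. For the remaining level, in electronic energy in the gas phase, the change from B3LYP-D3(BJ)/def2-SVP to ωB97X-D/def2-TZVP//B3LYP-D3(BJ)/def2-SVP raises the barrier, counted from the separated molecules, by 7.2 kcal/mol.

The barriers themselves can then be set side by side: on the geometries optimised at B3LYP-D3(BJ)/def2-SVP, the saddle point's and those of the minima on both sides, the barrier in electronic energy above the separated molecules in the gas phase comes to 20.1 kcal/mol at B3LYP-D3(BJ)/def2-SVP, 32.0 kcal/mol at B3LYP/def2-SVP and 27.3 kcal/mol at ωB97X-D/def2-TZVP.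

The reaction energies are a separate matter, taken in the same sequence of levels. At the geometry's own level the calculation yields a -27.9 kcal/mol reaction energy in electronic energy between the separate, relaxed molecules of the two sides at B3LYP-D3(BJ)/def2-SVP in the gas phase. With the dispersion term left out, the result is a -18.2 kcal/mol reaction energy in electronic energy between the separate, relaxed molecules of the two sides at B3LYP/def2-SVP//B3LYP-D3(BJ)/def2-SVP in the gas phase. The final single point returns a -30.6 kcal/mol reaction energy in electronic energy between the separate, relaxed molecules of the two sides at ωB97X-D/def2-TZVP//B3LYP-D3(BJ)/def2-SVP in the gas phase.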